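Start with the groups on the reacting atoms in this drawing: `[H]/N=[C:6](N(C)N)\[N:8]=[C:2](\C)[NH2:7]>>[H]/N=[C:6](/N(C)N)[NH2:7].C[C:2]#[N:8]`. What changes in this step is this: a carbon-nitrogen bond forms, two carbon-nitrogen bonds break and a carbon-nitrogen double bond becomes a triple bond; the class of this step holds steps that start from one molecule, taken from a public data set and computed anew, that share one pattern of such changes with it. Membership goes by the changing bonds and by which of them share an atom, not by what else the molecule bears; the largest member has 9 non-hydrogen atoms. What sits where in the reactant? C2 bears a methyl group and the amino nitrogen N7, which carries two hydrogens, and a double bond joins C2 to N8. N8 carries no hydrogen, and a single bond links it to C6. What does C6 bear beyond that? A double bond to an imino nitrogen with one hydrogen, and a single bond to a nitrogen that carries a methyl group and an amino group. The molecule is an open chain with no formal charge anywhere, and N7 and C6 stand at the two ends of the path through C2 and N8. Which bonds change between these labelled atoms? C6-N7 forms, C6-N8 and C2-N7 break, and C2-N8 rises to a triple bond. At the saddle point C2, N8, C6 and N7 form a ring of four atoms. What do you get from the one molecule? Two molecules. In acetonitrile, C2 bears its methyl group and a triple bond to N8, and N8 bears nothing further. In the other product the new bond puts the amino group of N7 on C6, which now bears three nitrogens. In this class one molecule passes through the saddle point; level, geometries and harmonic frequencies: B3LYP-D3(BJ)/def2-SVP; an ideal gas, 298.15 K, 1 atm; barriers count from the minimum at the reactant end of the path. The Gibbs free energy of activation is the electronic barrier plus the changes in zero-point energy and thermal enthalpy, plus the entropy term, which is minus the temperature times the change in entropy. In electronic energy the barrier is 78.7 kcal/mol, in free energy 78.1 kcal/mol: this step's correction comes to -0.6 kcal/mol. Over 36 counted steps of the class: a median correction of -1.9 kcal/mol, -2.9 kcal/mol to -1.0 kcal/mol for four in five; this step's correction lies over that range. Taking 1.9 kcal/mol off the electronic barrier of each of these steps gave the one in free energy to within 1.0 kcal/mol in at least four cases in five: the margin to keep. What the median correction gives here, 76.8 kcal/mol, misses the computed 78.1 kcal/mol by 1.3 kcal/mol: outside the margin.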